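Two molecules enter this step, and what sits on their reacting atoms can be read directly from the drawing. In `CC[N+:9](=[CH2:2])[O-:7]` the nitrogen N9 carries an ethyl group and a formal positive charge; it is doubly bonded to the unsubstituted methylene carbon C2 and singly bonded to O7, which carries a formal negative charge. In `CN(C)C(=O)C[C:6]#[CH:1]` the triple bond joins C1, a terminal carbon with one hydrogen, to C6. A methylene group on C6 links it to the carbonyl carbon of a dimethylamide group.

The reaction as drawn is `CC[N+:9](=[CH2:2])[O-:7].CN(C)C(=O)C[C:6]#[CH:1]>>CC[N:9]1[CH2:2][CH:1]=[C:6](CC(=O)N(C)C)[O:7]1`. The step drawn here, read from left to right, is a 1,3-dipolar cycloaddition of a nitrone to an alkyne.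

Reading the two sides against each other, C2 ends up bonded to C1 and O7 to C6, so two new bonds form, one at each end of the alkyne. N9 stays bonded to both C2 and O7. C2-N9 drops to a single bond, and C1-C6, a triple bond on the left, is a double bond on the right. The product as drawn holds a five-membered ring, with the ethyl group still on N9 and the side chain bearing the dimethylamide group still on C6. The formal charges of the nitrone are gone from the drawing, and no hydrogen changes its carbon.

What the drawing leaves open concerns energy and position along the path, and those answers come from the calculation. For the energies, what follows is electronic energy at B3LYP-D3(BJ)/def2-SVP in the gas phase, with each barrier counted from the complex of the two partners, wherever nothing else is named. For the bonds, charges are IAO charges and bond orders are Wiberg bond orders in the IAO basis.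

Where on the path does the transition state lie? The transition state lies at 38% of the stretch of the path in which the bonds change. How high does that saddle point stand? The calculation gives a 15.5 kcal/mol barrier above the complex of the two partners, in electronic energy at B3LYP-D3(BJ)/def2-SVP in the gas phase. Beside that figure stands a 19.3 kcal/mol barrier above the complex of the two partners, in electronic energy at ωB97M-V/def2-TZVP//B3LYP-D3(BJ)/def2-SVP in the gas phase.

How far have C2-C1 and O7-C6, taken as a pair, come at that point? The two forming bonds have made 31% of their change in bond order at the transition state, on average: by that measure (under 40% early, over 60% late) it is early; where it lies on the way, in per cent of the stretch, is another measure. Along the path the bonds change in one stage.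

Beyond the saddle point, the atoms to look at remain C2 and C1, then O7 and C6. 50% of the way along the stretch of the path in which the bonds change, the electronic energy at B3LYP-D3(BJ)/def2-SVP in the gas phase lies 13.2 kcal/mol above the complex of the two partners; C2-C1 measures 1.97 Å (bond order 0.57), O7-C6 measures 2.10 Å (0.41). The same two bonds, C2-C1 and O7-C6, are read once more at a further point. 99% of the way along that stretch, the energy lies at -33.3 kcal/mol; C2-C1 measures 1.54 Å (bond order 0.99), O7-C6 measures 1.47 Å (0.95).

At 99% of that stretch the path is not yet at its end: the energy there lies 8.5 kcal/mol above the minimum at the product end of the path. The step carries a -41.8 kcal/mol reaction energy between the minima at the two ends of the path, in electronic energy at B3LYP-D3(BJ)/def2-SVP in the gas phase.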